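How do these two partners join into one ring, and how high is the barrier on the way there?

Begin with the reaction as drawn: `COC(=O)[C:3]#[N+:5][S-:9].C[C:6](C)=[CH:4]C=O>>COC(=O)[C:3]1=[N:5][S:9][C:6](C)(C)[C@@H:4]1C=O`. On the left stands a chain of three atoms, C3, N5 and S9. C3 carries the methyl ester group and is joined to N5 by a triple bond. N5 bears a formal plus charge, and S9, at the end of the chain, bears a formal minus charge and has no other neighbour. The second partner holds one carbon-carbon double bond, C4-C6, and this bond has two different ends. C6 carries two methyl groups and no hydrogen, while C4 carries one hydrogen and the aldehyde group.

Now read the product. The chain has two ends and the double bond has two ends, so a ring can close across them. As drawn, C3 bonds to C4 and S9 bonds to C6. The carbon with the ester group thus stands beside the carbon with the aldehyde group, and the sulfur stands beside the carbon with the two methyl groups. Walk round the product ring from C3 through N5, S9, C6 and C4 and back to C3: it has five atoms. The formal charges on N5 and S9 are gone from the drawn product. C4 now holds its hydrogen, the aldehyde group, C3 and C6, and it is drawn with one definite configuration. The whole change is one step, so a single saddle point stands between the pair of partners and the ring.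

Each number in a solvent rests on single points at the gas-phase geometries, in electronic energy at B3LYP-D3(BJ)/def2-SVP, and is set against the gas phase; the barrier is counted from the complex of the two partners; up to 0.5 kcal/mol counts as about the same. For this step the calculation gives a barrier of 14.6 kcal/mol in the gas phase. The conductor-like model lowers the barrier by 1.8 kcal/mol in acetonitrile and lowers it by 0.9 kcal/mol in toluene. SMD lowers the barrier by 1.3 kcal/mol in acetonitrile and lowers it by 0.2 kcal/mol in toluene: the second counts as about the same as in the gas phase. The two continuum models part most for toluene: SMD gives a barrier 0.7 kcal/mol higher than the conductor-like model. The charges are IAO charges. The labelled atoms are C3, the carbon with the ester group, N5 and S9 of the chain, and C4 and C6 of the double bond; at them C3-C4 and S9-C6 form, C3-N5 goes from triple as drawn to double as drawn, and C4-C6 drops to a single bond. The labelled atoms bear about as much charge, whatever its sign, at the transition state as at the reactant end of the path. Of every 100 steps computed alike whose labelled atoms bear about as much charge, signs aside, at the transition state, acetonitrile in the conductor-like model lowers the barrier in 51, leaves it about the same in 33 and raises it in 16: this step is one of the 51 with the lower barrier; in SMD acetonitrile lowers this step's barrier.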